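`CC(C)(C)C1([S@@H+:1][SiH2-:3])CC1>>CC(C)(C)C1([S:1][SiH3:3])CC1`

`Fc1cc(F)cc(C2([S@@H+:1][SiH2-:3])CC2)c1>>Fc1cc(F)cc(C2([S:1][SiH3:3])CC2)c1`

The pair shown is made of two reactions of a single class: each time, from left to right as drawn, a shift of a hydrogen from sulfur to silicon in the Lewis adduct of a silylene with a single thiol molecule, the second half of the insertion into the S-H bond, computed in the gas phase.

In both reactions the same three atoms are involved: S1, Si3 and H1. On the left-hand side, S1 carries a formal positive charge and binds H1, Si3 and a carbon atom; Si3 carries a formal negative charge and two hydrogens. On the right-hand side, neither S1 nor Si3 carries a formal charge, and the former H1 stands on Si3, which now has three hydrogens. The new bond on the right-hand side is Si3-H1; the bond that is gone is S1-H1. The carbon atom bonded to sulfur belongs to a three-membered ring. That ring carbon also bears the one group that is changed from one member to the other: in the tert-butyl member a tert-butyl group, a quaternary carbon with three methyl groups, and in the 3,5-difluorophenyl member a 3,5-difluorophenyl group, a six-membered ring with fluorine at the two positions meta to the point of attachment. On each side of each reaction the group stands on the ring carbon next to S1, with one atom between it and S1 and two atoms between it and Si3.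

One definition serves both members: right-hand side less left-hand side, taken between the reactant and the product, each at its lowest located minimum; only the medium changes; the reaction energies stay electronic and at B3LYP-D3(BJ)/def2-SVP; reaction energies are ranked with their signs, the more negative being the lower, and not ranked at 1.0 kcal/mol or less apart; in the solvent model no structure is relaxed again: reactants and products stand as optimised in the gas phase.

The tert-butyl member's reaction energy in the gas phase amounts to -42.0 kcal/mol, the 3,5-difluorophenyl member's to -44.5 kcal/mol: the 3,5-difluorophenyl member is lower in reaction energy by 2.5 kcal/mol.

Taken in a conductor-like polarizable continuum model of acetonitrile, the reaction energy is -38.2 kcal/mol in the tert-butyl member's case and -39.8 kcal/mol in the 3,5-difluorophenyl member's; the two differ by 1.6 kcal/mol, with the 3,5-difluorophenyl member the lower.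

On paper, the 3,5-difluorophenyl member's reaction forwards and the tert-butyl member's backwards add up to an exchange, whose energy is the 3,5-difluorophenyl member's reaction energy less the tert-butyl member's.

The shifts from the gas phase to the conductor-like model of acetonitrile are +3.8 kcal/mol (the tert-butyl member) and +4.7 kcal/mol (the 3,5-difluorophenyl member): the difference goes from -2.5 kcal/mol to -1.6 kcal/mol, a change of 0.9 kcal/mol.

From 117 reactions of this class 123 pairs were formed and counted: one reaction energy shifts by 4.3 kcal/mol and a pair's difference by 0.5 kcal/mol (median sizes); in eight pairs out of ten the difference changes by 0.9 kcal/mol at most; for the 60 pairs that can be ranked in the gas phase, the ranking in the conductor-like model of acetonitrile is the same in 38, reversed in none and too close to call in 22; this pair was itself counted for the class.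

For one more pair from the class, carry the difference in the gas phase over unchanged; eight times out of ten the difference in the conductor-like model of acetonitrile lies within 0.9 kcal/mol of that; of the 60 ranked pairs the ranking survives in 38; for a single reaction energy the median shift is 4.3 kcal/mol: at least twice a difference's 0.5 kcal/mol; what is measured is the change of medium, not the error of the continuum model.

The rule, applied to this pair, misses by 0.9 kcal/mol, within the 0.9 kcal/mol allowed; and the 3,5-difluorophenyl member keeps the lower reaction energy from the gas phase to the conductor-like model of acetonitrile.

How often such an estimate holds was counted on some computed cases of the class; for further cases it may hold less often.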